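`CC(=O)/[CH:9]=[N+:4](/C)[O-:1].C[C:7]#[C:2]CC#N`

Five atoms make up the ring in which the bonds change: O1, N4 and C9 of one molecule, C2 and C7 of the other, as labelled in `CC(=O)/[CH:9]=[N+:4](/C)[O-:1].C[C:7]#[C:2]CC#N>>CC(=O)[C@@H:9]1[N:4](C)[O:1][C:7](C)=[C:2]1CC#N`. The first molecule is a nitrone. N4 carries a formal positive charge and is double-bonded to C9, and O1, bonded to N4, carries the formal negative charge. N4 also bears a methyl group; C9 bears one hydrogen and an acetyl group. The second molecule is an internal alkyne, with C2 and C7 joined by a triple bond. C7 bears a methyl group, and C2 bears a methylene group that carries a cyano group. At the transition state the acetyl group is s-trans, its carbonyl oxygen on the side of its bond to C9 away from the double bond C9-N4. In the reaction, C9-C2 forms and O1-C7 forms, while C9-N4 drops to a single bond and C2-C7 drops to a double bond. The two new bonds close a five-membered ring, in which N4 and O1 carry no formal charge and C9 is a stereocentre.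

This reaction's class has a card (a summary in numbers, counted over reactions of one class), which rests on 57 reactions of our own computing; each is, as drawn, a 1,3-dipolar cycloaddition of a nitrone to an alkyne; without exception they pair a nitrone with a disubstituted alkyne. Measured from the separated molecules, every barrier here is an electronic energy at ωB97M-V/def2-TZVP//B3LYP-D3(BJ)/def2-SVP in the gas phase. From 6.5 kcal/mol to 14.5 kcal/mol run the middle eight tenths of the card's barriers; the median of all is 12.0 kcal/mol. As an estimate for a member left out, the median of the others has a mean absolute error of 2.3 kcal/mol; for 61% of the members it lies within two kcal/mol. Without this reaction in the count the card's median, its estimate, is 12.0 kcal/mol. For this reaction the calculation gives a barrier of 9.2 kcal/mol. Against the card's middle eight tenths this barrier lies inside the span. The estimate stands 2.8 kcal/mol too high, which is about as large as the 2.3 kcal/mol that the card errs by on the mean. At the saddle point, C9-C2 measures 2.07 Å to 2.28 Å in eight of ten of the card's reactions, 2.20 Å by the card's estimate and 2.18 Å in the calculation; O1-C7 measures 2.02 Å to 2.32 Å in eight of ten of the card's reactions, 2.12 Å by the card's estimate and 2.07 Å in the calculation.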